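A: Here is the difluoromethyl member, `CS[C:5](=[S:7])[O:4][c:8]1ccccc1C(F)F>>CS[C:5]([S:7][c:8]1ccccc1C(F)F)=[O:4]`, and here is the reactant of the 4-bromophenyl member, `CS[C:5](=[S:7])[O:4][c:8]1ccccc1-c1ccc(Br)cc1`. Both reactants hold a benzene ring tied through O4 to C5. C5 carries a double bond to S7 and also a sulfur with a methyl group on it.

B: Where is the varied group?

A: On the ring carbon next to C8, the ring atom that holds O4 in each reactant. In one member that group is a single carbon with two fluorines and a hydrogen. In the other it is a second benzene ring with a bromine opposite its link. Neither group stands on a reacting atom.

B: And which bonds change as drawn?

A: C8-S7 forms and C8-O4 breaks, and the ring moves from oxygen to sulfur. C5-S7 drops to a single bond and O4-C5 rises to a double bond.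

B: C8 gains one bond and loses another, then, right beside the varied group. What happens to the barrier?

A: For the energies, unless the sentence names something else, read every energy as electronic energy at ωB97M-V/def2-TZVP on geometries from B3LYP-D3(BJ)/def2-SVP in the gas phase and every barrier as measured from the reactant at its lowest located minimum. The calculation finds that going from the 4-bromophenyl member to the difluoromethyl member lowers the barrier in electronic energy above the reactant at its lowest located minimum at ωB97M-V/def2-TZVP//B3LYP-D3(BJ)/def2-SVP in the gas phase by 1.4 kcal/mol, from 42.5 kcal/mol to 41.1 kcal/mol.

B: Now the transition states. How far has C8-O4, the bond that breaks, come? And how far has C8-S7, the bond that forms, come?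

A: Bond orders are Wiberg bond orders in the IAO basis and charges are IAO charges, at B3LYP-D3(BJ)/def2-SVP. For those two bonds, C8-O4 and C8-S7 are about equally far along at the transition state of the difluoromethyl member. Along the path, the transition state is central in both members.

B: How do the two members look side by side at that point?

A: The two members are about the same in the mean share of their change in bond order that the two forming and breaking bonds have made, the charge on C8, the charge on S7 and the synchronicity, all at the transition state.

B: What about O4, the atom leaving C8? What charge does it carry in each member?

A: The difluoromethyl member has O4 with a charge of -0.36 e at the transition state of the difluoromethyl member, and the 4-bromophenyl member has O4 with a charge of -0.38 e at the transition state of the 4-bromophenyl member.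

B: Where does the step end for each?

A: In the calculation, the reaction energy in electronic energy between the reactant and the product, each at its lowest located minimum at ωB97M-V/def2-TZVP//B3LYP-D3(BJ)/def2-SVP in the gas phase for the 4-bromophenyl member, -13.8 kcal/mol, and that for the difluoromethyl member, -13.8 kcal/mol, are about the same.

B: And the barriers at the level used for the geometries?

A: For the same pair, the calculation shows that the barrier in electronic energy above the reactant at its lowest located minimum at B3LYP-D3(BJ)/def2-SVP in the gas phase for the 4-bromophenyl member, 40.8 kcal/mol, is higher than that for the difluoromethyl member, 39.7 kcal/mol.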